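Here is the problem as it is set. You are given the step `[H]/N=[C:6](\C)[CH2:4][NH:3][OH:8]>>[H]/N=[C:6](\C)[NH:3][CH2:4][OH:8]`, and you are asked two things: how high is the barrier above the reactant, and where does the saddle point stand between the two sides? The convention for the answer is this. The RGD1 data set gives the saddle point and the energies: electronic energies at B3LYP-D3/TZVP in the gas phase, each side as the set optimised it. Ours, on the set's geometries, are the bond orders (Wiberg, IAO basis) and the IAO charges, at B3LYP-D3(BJ)/def2-SVP. The set assigned the saddle point to this reaction with a trained classifier, and it reports no path followed from it at a DFT level. In the set the step runs the other way round, from the side told here as the product; the barrier at the set's level is counted from the set's own energies of the saddle point and of the side told here as the reactant.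

Begin with the drawn structures. In the reactant C6, the imine carbon with its methyl group, is bonded to the methylene carbon C4, C4 to the amine nitrogen N3, and N3 to the hydroxyl oxygen O8. In the product N3 sits between C6 and C4, and O8 is on C4. Which bonds change? C4-C6 breaks and N3-O8 breaks, while N3-C6 forms and C4-O8 forms. The four reacting atoms make a ring of four atoms at the transition state.

What would you expect from that alone? The forecaster reasoned that a four-centre swap of this kind should be costly. It reasoned that the weak nitrogen-oxygen bond and the stabilised amidine unit of the product should soften that cost. The forecaster pictured a saddle point with evenly shared reorganisation, so it expected the carbon-carbon bond to be stretched and the new carbon-nitrogen bond to stand at an equal partial-bond distance.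

Now the geometry of the optimised saddle point, which has lengths of 2.46 Å for C4-C6 and 2.36 Å for N3-O8 and 1.47 Å for N3-C6 and 2.47 Å for C4-O8 at the transition state. On the carbon-carbon contact: the forecast of 2.05 Å for C4-C6 was 0.41 Å too short. The forecast of 2.05 Å for N3-C6 was 0.58 Å too long.

How far has each bond come? Look at the bond orders: the bond order of C4-C6 at the transition state, 0.02, and that of N3-O8, 0.06, are about the same, and the bond order of N3-C6 at the transition state, 0.91, is larger than that of C4-O8, 0.17. In shares of change, N3-C6 stands at 80% of its change in bond order at the transition state, and C4-O8 stands at 15% of its change in bond order. Over the whole ring, the four forming and breaking bonds have made 73% of their change in bond order on average, and the saddle point is late.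

And how high is the climb? The calculation gives a barrier of 26.3 kcal/mol above the reactant. For the height of the step, the blind forecast of 55.0 kcal/mol for the barrier was 28.7 kcal/mol too high. Between the two sides you find a reaction energy of -46.1 kcal/mol. The way back has a reverse barrier of 72.4 kcal/mol above the product.

Answer: a barrier of 26.3 kcal/mol above the reactant at B3LYP-D3/TZVP; a late transition state.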